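`C1CCC([S@@:1]([CH2:5][CH:6]=[CH2:2])=[O:7])C1`

Take the sulfur atom, S1, and ask what sits on it. You find three partners: a cyclopentyl ring, joined through one of its carbons; the oxygen O7, drawn double-bonded; and the methylene carbon C5. And what sits next to C5? That is C6, which carries one hydrogen and a double bond to the terminal methylene carbon C2. The left side is an allyl cyclopentyl sulfoxide, with S1 drawn as a stereocentre.

The step as drawn is `C1CCC([S@@:1]([CH2:5][CH:6]=[CH2:2])=[O:7])C1>>C1CCC([S:1][O:7][CH2:2][CH:6]=[CH2:5])C1`.

As drawn, from left to right, this step is a [2,3]-sigmatropic rearrangement of an allylic sulfoxide or selenoxide (the Mislow-Evans type).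

What do you find on the right? An open chain hangs from the cyclopentyl ring, running through S1 and O7 to the allyl group, and S1 carries no stereo mark. Which bond is new? C2-O7 forms, and C2 is now a methylene carbon on oxygen. Which bond is gone? C5-S1 breaks. S1-O7 drops to a single bond. C2-C6 drops to a single bond, and C6-C5 rises to a double bond, which makes C5 the terminal methylene carbon. At the transition state, the reacting atoms form a ring of five atoms.

Each reaction energy is taken between the reactant and the product, each at its lowest located minimum; the geometries come from B3LYP-D3(BJ)/def2-SVP and stay the same at both levels; the comparison is of electronic energies in the gas phase. The reaction energy of this step is -8.0 kcal/mol at B3LYP-D3(BJ)/def2-SVP, 2.5 kcal/mol at B3LYP-D3(BJ)/def2-TZVP: a shift of +10.5 kcal/mol; so the reaction energy changes sign with the level. In this class, with 191 steps counted, the median shift is +11.6 kcal/mol, with eight of ten between +6.4 kcal/mol and +13.1 kcal/mol; not among those counted, this step lies inside that span. As to a further step of the class, the estimate of the reaction energy at B3LYP-D3(BJ)/def2-TZVP is the value at B3LYP-D3(BJ)/def2-SVP plus 11.6 kcal/mol; 5.2 kcal/mol is the margin (how far that span reaches from its median); it is the shift's spread that the margin measures: how near either level comes to the true value is another matter. This step by the rule: -8.0 kcal/mol plus 11.6 kcal/mol comes to 3.6 kcal/mol, against 2.5 kcal/mol at B3LYP-D3(BJ)/def2-TZVP, 1.1 kcal/mol away, inside the margin; without the median shift the two values lie 10.5 kcal/mol apart.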